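The ring of `O=[C:5]1[CH2:7][CH:2]=[CH:1][C@H:4](c2ccccc2Cl)[O:6]1` has six atoms: C5, C7, C2, C1, C4 and O6. C4 carries an ortho-chlorophenyl group and a hydrogen and is bonded to the ring oxygen O6. Its neighbour C1 is one end of the ring's carbon-carbon double bond, C2-C1. C5 is the carbon of the ester group: it holds the carbonyl oxygen and O6, and its third bond goes to the methylene carbon C7, which in turn is attached to C2. The structures on the right of the arrow show what has to change. C7-C5 breaks and C4-O6 breaks, while no new bond forms between separate atoms. C5 leaves with both of its oxygens as carbon dioxide, and O6-C5 rises to a double bond. The four carbons C4, C1, C2 and C7 remain as an open chain, with the ortho-chlorophenyl group still on C4. In that chain C7-C2 and C1-C4 rise to double bonds, and C2-C1 drops to a single bond. As drawn, from left to right, this step is a retro-hetero-Diels-Alder loss of carbon dioxide from a 3,6-dihydro-2-pyranone to a diene. How high is the barrier to this ring opening, what energy separates the two sides, and by how much do these numbers differ from one level to another? The level is B3LYP-D3(BJ)/def2-SVP in the gas phase and the energies are given in electronic energy, unless something else is named; a barrier is counted from the reactant at its lowest located minimum. The saddle point and the minima on both sides were optimised at B3LYP-D3(BJ)/def2-SVP, and each other level is a single point on those geometries. Opening the ring in this step requires a 32.6 kcal/mol barrier in electronic energy above the reactant at its lowest located minimum at B3LYP-D3(BJ)/def2-SVP in the gas phase. Between the two sides the calculation places a reaction energy of -2.2 kcal/mol in electronic energy between the separate, relaxed molecules of the two sides at B3LYP-D3(BJ)/def2-SVP in the gas phase. The remaining levels are taken one at a time, the same basis set first. The ring opening then requires a 32.2 kcal/mol barrier in electronic energy above the reactant at its lowest located minimum at B3LYP/def2-SVP//B3LYP-D3(BJ)/def2-SVP in the gas phase. The two sides are separated by a reaction energy of -8.6 kcal/mol in electronic energy between the separate, relaxed molecules of the two sides at B3LYP/def2-SVP//B3LYP-D3(BJ)/def2-SVP in the gas phase. At B3LYP-D3(BJ)/def2-SVP, in electronic energy, the D3(BJ) dispersion term moves the barrier, counted from the reactant at its lowest located minimum, by 0.4 kcal/mol, which counts as about the same. Another basis set comes next. The step now shows a 31.4 kcal/mol barrier in electronic energy above the reactant at its lowest located minimum at B3LYP-D3(BJ)/6-31G(d)//B3LYP-D3(BJ)/def2-SVP in the gas phase. For the two sides, on those same geometries, there follows a reaction energy of -1.5 kcal/mol in electronic energy between the separate, relaxed molecules of the two sides at B3LYP-D3(BJ)/6-31G(d)//B3LYP-D3(BJ)/def2-SVP in the gas phase. In electronic energy in the gas phase, the change from B3LYP-D3(BJ)/def2-SVP to B3LYP-D3(BJ)/6-31G(d)//B3LYP-D3(BJ)/def2-SVP lowers the barrier, counted from the reactant at its lowest located minimum, by 1.2 kcal/mol. Outside that comparison, ωB97M-V/def2-TZVP, which benchmarks usually find more accurate, gives this step a barrier of 39.6 kcal/mol and a reaction energy of -0.3 kcal/mol on the same geometries.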